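Bonds to make and break in `CC(=O)/[CH:3]=[N+:5](/C)[O-:1].CC(=O)OCC[C:8]#[CH:6]>>CC(=O)OCC[C:8]1=[CH:6][C@H:3](C(C)=O)[N:5](C)[O:1]1`: C3-C6 forms and O1-C8 forms. Nothing in the drawing breaks outright. C3-N5 drops to a single bond, and C6-C8 goes from a triple bond to a double bond. In the left-hand molecule C3 carries the acetyl group and N5 a methyl group, with a formal plus on N5 and a formal minus on O1. In the right-hand one C6 is the terminal carbon, with its hydrogen, and C8 carries the chain that ends in the ester group. As drawn, from left to right, this step is a 1,3-dipolar cycloaddition of a nitrone to an alkyne.

The calculation locates the saddle point and the minima on both sides at B3LYP-D3(BJ)/def2-SVP in the gas phase, and every other level here is a single point on those structures. At that saddle point the reacting atoms form a ring of five atoms, and the shape is s-trans: the carbonyl group on C3 has its oxygen on the side of its bond to C3 away from the double bond C3-N5.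

Open questions for these notes: how far does each level stand from the one that gave the structures, what does the dispersion term contribute by itself, and how high is the barrier at each level? How far apart are the reaction energies? Convention for what comes next: unless something else is named, an energy here is an electronic energy at B3LYP-D3(BJ)/def2-SVP in the gas phase and a barrier is counted from the separated molecules.

Shifts come first, each counted from the level of the geometry. Basis set alone: going from B3LYP-D3(BJ)/def2-SVP to B3LYP-D3(BJ)/6-31G(d)//B3LYP-D3(BJ)/def2-SVP, in electronic energy in the gas phase, moves the barrier, counted from the separated molecules, by 0.1 kcal/mol: the two values count as about the same. Next, that same change of basis set with the dispersion term taken off as well: going from B3LYP-D3(BJ)/def2-SVP to B3LYP/6-31G(d)//B3LYP-D3(BJ)/def2-SVP, in electronic energy in the gas phase, raises the barrier, counted from the separated molecules, by 9.2 kcal/mol. The dispersion term by itself, on the basis set of the geometry's level: at B3LYP-D3(BJ)/def2-SVP, in electronic energy, the D3(BJ) dispersion term lowers the barrier, counted from the separated molecules, by 9.4 kcal/mol. Then another functional and another basis set at once: going from B3LYP-D3(BJ)/def2-SVP to M06-2X/def2-TZVP//B3LYP-D3(BJ)/def2-SVP, in electronic energy in the gas phase, raises the barrier, counted from the separated molecules, by 7.0 kcal/mol. Last, a further functional on that same basis set: going from B3LYP-D3(BJ)/def2-SVP to ωB97X-D/def2-TZVP//B3LYP-D3(BJ)/def2-SVP, in electronic energy in the gas phase, raises the barrier, counted from the separated molecules, by 8.1 kcal/mol.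

Now the barriers, in the same order of levels. The reference value is a barrier of 4.2 kcal/mol above the separated molecules, in electronic energy at B3LYP-D3(BJ)/def2-SVP in the gas phase. Swapping the basis set alone, the calculation arrives at a barrier of 4.1 kcal/mol above the separated molecules, in electronic energy at B3LYP-D3(BJ)/6-31G(d)//B3LYP-D3(BJ)/def2-SVP in the gas phase. With the dispersion term off on that basis set, the figure is a barrier of 13.4 kcal/mol above the separated molecules, in electronic energy at B3LYP/6-31G(d)//B3LYP-D3(BJ)/def2-SVP in the gas phase. With it off on the original basis set, the figure is a barrier of 13.6 kcal/mol above the separated molecules, in electronic energy at B3LYP/def2-SVP//B3LYP-D3(BJ)/def2-SVP in the gas phase. Of the remaining two levels, the first has a barrier of 11.2 kcal/mol above the separated molecules, in electronic energy at M06-2X/def2-TZVP//B3LYP-D3(BJ)/def2-SVP in the gas phase. The second has a barrier of 12.3 kcal/mol above the separated molecules, in electronic energy at ωB97X-D/def2-TZVP//B3LYP-D3(BJ)/def2-SVP in the gas phase.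

Now the reaction energies, in that order again. The reference value here is a reaction energy of -50.7 kcal/mol between the separate, relaxed molecules of the two sides, in electronic energy at B3LYP-D3(BJ)/def2-SVP in the gas phase. The swapped basis set comes with a reaction energy of -51.9 kcal/mol between the separate, relaxed molecules of the two sides, in electronic energy at B3LYP-D3(BJ)/6-31G(d)//B3LYP-D3(BJ)/def2-SVP in the gas phase. Taking the dispersion term off there leaves a reaction energy of -43.1 kcal/mol between the separate, relaxed molecules of the two sides, in electronic energy at B3LYP/6-31G(d)//B3LYP-D3(BJ)/def2-SVP in the gas phase. On the original basis set the same step leaves a reaction energy of -42.0 kcal/mol between the separate, relaxed molecules of the two sides, in electronic energy at B3LYP/def2-SVP//B3LYP-D3(BJ)/def2-SVP in the gas phase. The remaining two levels have a reaction energy of -49.0 kcal/mol between the separate, relaxed molecules of the two sides, in electronic energy at M06-2X/def2-TZVP//B3LYP-D3(BJ)/def2-SVP in the gas phase and a reaction energy of -49.7 kcal/mol between the separate, relaxed molecules of the two sides, in electronic energy at ωB97X-D/def2-TZVP//B3LYP-D3(BJ)/def2-SVP in the gas phase.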